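`N/[C:5](O)=[C:9](\N)[C:2](=[O:7])[OH:6]`

An amino group and a hydroxyl group sit on C5, and an amino group and the carboxyl carbon C2 sit on C9, with C5 and C9 joined by a double bond, in the step `N/[C:5](O)=[C:9](\N)[C:2](=[O:7])[OH:6]>>N[C:5](O)([OH:6])[C:9](N)=[C:2]=[O:7]`. The steps classed with this one are steps that start from one molecule, taken from two public data sets and computed anew; they share one pattern of bonds with it: a carbon-oxygen bond forms, a carbon-oxygen bond breaks, a carbon-carbon single bond becomes a double bond and a carbon-carbon double bond becomes a single bond. In the steps of one class the same bonds change and the same ones share an atom; the members have at most 10 non-hydrogen atoms. C5 and C9 are the two carbons of the alkene of the reactant, an open-chain molecule. C2 is the carbon of a carboxylic acid group, with O7 as its carbonyl oxygen and O6 as its hydroxyl oxygen. The oxygen O6 is the atom that changes partner, and it carries its hydrogen across: C5-O6 forms and C2-O6 breaks. C5-C9 drops to a single bond, and C2-C9 rises to a double bond. At the saddle point the reacting atoms C2, C9, C5 and O6 form a ring of four, and O7 lies outside it. New in the product is a ketene unit, in which C9 bears its amino group and is double-bonded to C2, and C2 bears only C9 and O7; C5 is now a saturated carbon with one amino group and two hydroxyl groups. Geometries from B3LYP-D3(BJ)/def2-SVP; on them electronic energies in the gas phase, barriers from the minimum at the reactant end of the path. -3.2 kcal/mol: by so much this step's barrier moves from B3LYP-D3(BJ)/def2-SVP, 60.9 kcal/mol, to ωB97M-V/def2-TZVP, 57.7 kcal/mol. In its class, 302 steps computed alike, the same change comes to +0.7 kcal/mol in the median and to between -1.5 kcal/mol and +4.4 kcal/mol in eight of ten: this step lies under the lower end of that span. Here the allowance outweighs the class's median move, +0.7 kcal/mol; the barrier at ωB97M-V/def2-TZVP of a next step computed alike is estimated by its barrier at B3LYP-D3(BJ)/def2-SVP with the class's median added, give or take 3.7 kcal/mol: eight of ten or more of the counted steps lay inside. 3.2 kcal/mol is this step's miss with nothing added, 3.9 kcal/mol its miss with the median added (60.9 kcal/mol gives 61.6 kcal/mol, against 57.7 kcal/mol at ωB97M-V/def2-TZVP); the second is outside the allowance; for this one step adding the median widens the miss. This step is one of the 302 steps counted.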